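`Cl[C:8]([CH:7]=[CH2:2])=[CH2:1].O=C1C=C(Cl)C(=O)[CH:6]=[CH:5]1`

Question: when a chlorinated four-carbon diene meets the unsubstituted double bond of a chlorinated quinone, how high is the barrier, how long are the two forming bonds at the saddle point, and where on the path does that saddle point lie?

The forecaster thought at once of a ring closure in one transition state. The forecaster reasoned that the two carbonyl groups and the chlorine of the quinone should pull electron density out of its reacting double bond. It reasoned that the diene's occupied orbital would then interact with the quinone's empty orbital. The forecaster argued that the chlorine on C8 should act as a weak donor into the diene, so that the orbital weight at C1 would exceed that at C2. From this the forecaster inferred that C1-C6 should be the shorter of the two forming bonds at the saddle point and that C2-C5 should be the longer one. The forecaster judged that C5 and C6 would differ little from each other, each standing next to a carbonyl group, so that the difference between the two lengths should stay limited. For the barrier, the forecaster assumed that the electronic part would be fairly low and that bringing two molecules into one ordered arrangement should add a large entropic cost. The forecaster thought that trading two pi bonds for two sigma bonds should release much free energy, so that the transition state would be early and the forming bonds still long.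

Now the structures and the calculation. To fix the names, partner A is `[CH2:2]=[CH:7][C:8](=[CH2:1])Cl`, which bears C1, C2, C7 and C8, and partner B is `O=C1[CH:5]=[CH:6]C(=O)C(Cl)=C1`, which bears C5 and C6. As drawn, C2-C5 forms and C1-C6 forms, which closes a new six-membered ring fused to the quinone ring. In the product C7-C8 rises to a double bond, while C2-C7 drops to a single bond; C8-C1 drops to a single bond and C5-C6 drops to a single bond as well. The reacting atoms form a ring of six atoms at the endo transition state.

The geometry of the saddle point comes next. The optimised structure has C2-C5 measuring 2.25 Å at the transition state. For this bond, the forecast of 2.38 Å for C2-C5 came out 0.13 Å too long, which counts as a hit. On the other side of the ring the calculation finds C1-C6 measuring 2.25 Å. The forecast of 2.19 Å for C1-C6 came out 0.06 Å too short, which counts as a hit.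

How far have the bonds come at this point? A convention is needed here: by bond order is meant the Wiberg bond order in the IAO basis, by charge the IAO charge, at B3LYP-D3(BJ)/def2-SVP. By that count, C2-C5 has made 33% of its change in bond order at the transition state, and C1-C6 has made 35% of its change in bond order. On the place of the saddle point along the path, the blind forecast that the transition state would be early holds: the saddle point is early.

What remains is the height of the climb. The convention for energies: what follows is free energy (harmonic, 1 atm) at ωB97M-V/def2-TZVP on geometries from B3LYP-D3(BJ)/def2-SVP in the gas phase wherever nothing else is named, with each barrier counted from the separated molecules. The two partners reach the saddle point over a barrier in free energy (harmonic, 1 atm) above the separated molecules at ωB97M-V/def2-TZVP//B3LYP-D3(BJ)/def2-SVP in the gas phase that comes to 28.7 kcal/mol. Set against that number, the blind forecast of 24.5 kcal/mol for the barrier in free energy (harmonic, 1 atm) above the separated molecules at ωB97M-V/def2-TZVP//B3LYP-D3(BJ)/def2-SVP in the gas phase came out 4.2 kcal/mol too low.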